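The two reactions share one partner, the alkene `[CH2:5]=[CH:9]COC`, and differ at a single position of the other. In one the nitrile oxide is `[CH:8]#[N+:4][O-:2]`, with hydrogen on C8; in the other it is `O=[N+]([O-])c1ccc([C:8]#[N+:4][O-:2])cc1`, with a 4-nitrophenyl group on C8. As drawn, C8 is joined by a triple bond to N4, which carries O2; N4 bears a formal positive charge and O2 a formal negative one. In the alkene, C9 carries the methoxymethyl group and C5 is the methylene end. C8-C9 forms and O2-C5 forms, so a ring of five atoms closes through C8, N4, O2, C5 and C9. C9-C5 drops to a single bond, and C8-N4 stands as a double bond in the product. The varied group thus sits directly on an atom that gains a bond.

From these structures the forecaster reasoned that the nitro group would lower the empty orbital of the dipole, and that this would help the alkene donate into it. The forecaster argued that the hydrogen dipole would need less distortion to bend, with no conjugation to lose and no aryl ring to meet the alkene. The forecaster concluded that the lost conjugation and the added distortion would outweigh the gain from the nitro group. The hydrogen member was expected to have the lower barrier, and the forecaster guessed a size for the gap.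

What follows is electronic energy at ωB97M-V/def2-TZVP on geometries from B3LYP-D3(BJ)/def2-SVP in the gas phase wherever nothing else is named, with each barrier counted from the separated molecules. The blind forecast that the hydrogen member would have the lower barrier does not hold: the barrier in electronic energy above the separated molecules at ωB97M-V/def2-TZVP//B3LYP-D3(BJ)/def2-SVP in the gas phase for the 4-nitrophenyl member, 14.0 kcal/mol, is lower than that for the hydrogen member, 15.2 kcal/mol. On the size of the gap, the blind forecast of 2.5 kcal/mol for the gap by which the hydrogen member would lie below the other, both barriers taken in electronic energy above the separated molecules at ωB97M-V/def2-TZVP//B3LYP-D3(BJ)/def2-SVP in the gas phase, came out 3.7 kcal/mol too large. In the calculation, the barrier in electronic energy above the separated molecules at ωB97M-V/def2-TZVP//B3LYP-D3(BJ)/def2-SVP in the gas phase of the 4-nitrophenyl member lies 1.2 kcal/mol below that of the hydrogen member. A second pair of barriers comes from the geometry optimisations themselves: the barrier in electronic energy above the separated molecules at B3LYP-D3(BJ)/def2-SVP in the gas phase for the 4-nitrophenyl member, 9.4 kcal/mol, is lower than that for the hydrogen member, 10.8 kcal/mol.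

How do the two transition states compare, bond by bond? The varied group stands on C8. The bond to look at next is C8-C9, the one that C8 itself acquires. The optimised structures show 2.20 Å for C8-C9 and 2.37 Å for O2-C5 at the transition state of the hydrogen member, beside 2.21 Å for C8-C9 and 2.28 Å for O2-C5 at the transition state of the 4-nitrophenyl member. For the progress of the forming bonds, by bond order is meant the Wiberg bond order in the IAO basis, at B3LYP-D3(BJ)/def2-SVP. The two members are about the same in the C8-C9 distance, the mean share of their change in bond order that the two forming bonds have made and the synchronicity, all at the transition state. Along the path, the transition state is early in both members. Each path ends at its ring product, and the reaction energy in electronic energy between the separate, relaxed molecules of the two sides at ωB97M-V/def2-TZVP//B3LYP-D3(BJ)/def2-SVP in the gas phase for the 4-nitrophenyl member, -51.4 kcal/mol, is lower than that for the hydrogen member, -49.2 kcal/mol.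

That leaves O2-C5, the bond between the oxygen of the dipole and the methylene end of the alkene. O2 stands two bonds away from C8, through N4. At the saddle point, O2-C5 at the transition state of the hydrogen member, 2.37 Å, is longer than that bond at the transition state of the 4-nitrophenyl member, 2.28 Å.

Does the O2-C5 distance at the transition state go along with the barrier in this pair?

In this pair the lower barrier in electronic energy above the separated molecules at ωB97M-V/def2-TZVP//B3LYP-D3(BJ)/def2-SVP in the gas phase goes with the shorter O2-C5 distance at the transition state.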